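I start with the drawing. `[H]/[N:10]=[C:5](N)/[C:7](C)=[CH:3]\[NH:2][CH3:9]>>C[C:7](=[C:5](N)[NH2:10])[CH:3]1[NH:2][CH2:9]1`

C5 carries an amino group and a double bond to N10. Next to it, C7 carries a methyl group and a double bond to C3. C3 holds N2, and N2 holds the methyl carbon C9, which carries H9. In the product, C3, N2 and C9 make a three-membered ring, and C5 carries two amino groups.

Now I list the changes. C3-C9 forms. N10-H9 forms and C9-H9 breaks. C5-N10 drops to a single bond, C3-C7 drops to a single bond, and C5-C7 rises to a double bond. At the saddle point, six of the seven named atoms form a ring, and a bond that changes only in its computed order lies outside it.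

The saddle point and the minima on both sides were optimised at B3LYP-D3(BJ)/def2-SVP in the gas phase. I keep those geometries. Every other level is a single point on them. A barrier is always a barrier at some level. Two questions stay open. How high is this saddle point at each level? How far does each number differ from the one at the geometry's own level?

I take the height now. From here on, energies are given in electronic energy at B3LYP-D3(BJ)/def2-SVP in the gas phase, unless something else is named, and a barrier is counted from the minimum at the reactant end of the path. The step has a barrier of 76.0 kcal/mol in electronic energy above the minimum at the reactant end of the path at B3LYP-D3(BJ)/def2-SVP in the gas phase. Next stands a barrier of 77.3 kcal/mol in electronic energy above the minimum at the reactant end of the path at B3LYP/def2-SVP//B3LYP-D3(BJ)/def2-SVP in the gas phase. Then comes a barrier of 75.3 kcal/mol in electronic energy above the minimum at the reactant end of the path at M06-2X/def2-TZVP//B3LYP-D3(BJ)/def2-SVP in the gas phase. Last stands a barrier of 75.7 kcal/mol in electronic energy above the minimum at the reactant end of the path at ωB97M-V/def2-TZVP//B3LYP-D3(BJ)/def2-SVP in the gas phase.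

Now the two ends of the path. I keep the same order of levels. The step has a reaction energy in electronic energy between the minima at the two ends of the path at B3LYP-D3(BJ)/def2-SVP in the gas phase that comes to 35.9 kcal/mol. Next stands a reaction energy in electronic energy between the minima at the two ends of the path at B3LYP/def2-SVP//B3LYP-D3(BJ)/def2-SVP in the gas phase that comes to 36.6 kcal/mol. Then comes a reaction energy in electronic energy between the minima at the two ends of the path at M06-2X/def2-TZVP//B3LYP-D3(BJ)/def2-SVP in the gas phase that comes to 27.6 kcal/mol. Last stands a reaction energy in electronic energy between the minima at the two ends of the path at ωB97M-V/def2-TZVP//B3LYP-D3(BJ)/def2-SVP in the gas phase that comes to 29.4 kcal/mol.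

That leaves the second question. I go back to the barriers and set each one against the geometry's own level, in the same order. In electronic energy in the gas phase, the change from B3LYP-D3(BJ)/def2-SVP to B3LYP/def2-SVP//B3LYP-D3(BJ)/def2-SVP raises the barrier, counted from the minimum at the reactant end of the path, by 1.2 kcal/mol. Next, in electronic energy in the gas phase, the change from B3LYP-D3(BJ)/def2-SVP to M06-2X/def2-TZVP//B3LYP-D3(BJ)/def2-SVP moves the barrier, counted from the minimum at the reactant end of the path, by 0.7 kcal/mol, which counts as about the same. Last, in electronic energy in the gas phase, the change from B3LYP-D3(BJ)/def2-SVP to ωB97M-V/def2-TZVP//B3LYP-D3(BJ)/def2-SVP moves the barrier, counted from the minimum at the reactant end of the path, by 0.4 kcal/mol, which counts as about the same.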